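How high is the barrier for `CC1(C)CC[CH:3]([Se@:9](C)=[O:4])[CH2:5]C1>>C[Se:9][OH:4].CC1(C)CC[CH:3]=[CH:5]C1`, and what does its transition state look like?

The forecaster reasoned that C3 and C5 were both secondary carbons, so that neither the new alkene nor the departing selenium would enjoy special stabilization.

The step drawn here, read from left to right, is a selenoxide syn elimination.

Let us read the drawing before going on. The reactant holds a six-membered ring of carbons, and one ring carbon carries two methyl groups. Selenium sits on C3 and bears a methyl group and O4. C5 is the ring neighbour of C3 and bears H5. As drawn, H5-O4 forms, H5-C5 breaks and C3-Se9 breaks, Se9-O4 drops to a single bond, and C5-C3 rises to a double bond. The leaving fragment keeps selenium, its methyl group, O4 and H5. The ring keeps its carbons and ends up with the new double bond.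

The forecaster judged that the two ring methyl groups would be too remote to exert electronic influence. The forecaster inferred a figure for the barrier from these two thoughts. The forecaster reasoned that the selenium-oxygen unit would be strongly basic and that C3-Se9 would be long and weak. It expected C3-Se9 to be stretched at the transition state. It also expected H5-O4 to be still long there, with H5 roughly midway between C5 and O4. The forecaster concluded that the transition state should be central.

Keep those thoughts in mind while we walk through the calculation, with geometry coming before energy.

The calculation locates a saddle point with a single imaginary frequency of 806i cm-1. The path runs in one stage. Take the bond to selenium next. Its stretch runs from C3-Se9 at 2.01 Å at the reactant end of the path to C3-Se9 at 2.55 Å at the transition state. The forecast of 2.40 Å for C3-Se9 was 0.15 Å too short, which counts as a hit.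

Now turn to the hydrogen. The optimised structure has H5-C5 at 1.10 Å at the reactant end of the path, then H5-C5 at 1.28 Å at the transition state beside H5-O4 at 1.36 Å. The forecast of 1.30 Å for H5-O4 was 0.06 Å too short, which counts as a hit. The new bond ends with H5-O4 at 0.98 Å at the product end of the path. The saddle point also shows an angle H5-C5-C3-Se9 of 9° at the transition state. As for the motion that crosses the saddle point, H5-O4 makes up 57% of the stretching of the three forming and breaking bonds in the imaginary mode, H5-C5 makes up 43% of the stretching of the three forming and breaking bonds in the imaginary mode and C3-Se9 makes up 1% of the stretching of the three forming and breaking bonds in the imaginary mode.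

A convention comes in here: the bond orders are of Wiberg's kind, in the IAO basis and the charges are IAO charges, at B3LYP-D3(BJ)/def2-SVP. At the saddle point we meet H5-O4 with a bond order of 0.35 at the transition state, H5-C5 with a bond order of 0.54 and C3-Se9 with a bond order of 0.43. The ring bond between the two reacting carbons stands as C5-C3 with a bond order of 1.30. Measured against both ends of the path, H5-O4 has made 42% of its change in bond order, H5-C5 has made 43% of its change in bond order and C3-Se9 has made 48% of its change in bond order. On average the three forming and breaking bonds stand at 44% of their change in bond order, and the calculation adds a synchronicity of 0.95 at the transition state. The blind forecast that the transition state would be central holds: the saddle point is central. On the hydrogen's two bonds, along the path H5-C5 and H5-O4 change together, and at the transition state, H5-C5 and H5-O4 are about equally far along.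

Now look at the charges on the selenium-oxygen unit. Selenium starts with a charge of 1.07 e on Se9 at the reactant end of the path and arrives at a charge of 0.68 e on Se9 at the transition state. Oxygen starts with a charge of -0.88 e on O4 at the reactant end of the path and arrives at a charge of -0.72 e on O4 at the transition state.

That leaves the energy, which needs its own convention: the setting, unless another is named: enthalpy, ωB97M-V/def2-TZVP//B3LYP-D3(BJ)/def2-SVP, the gas phase, with a barrier measured from the minimum at the reactant end of the path. The step as a whole comes to a -4.7 kcal/mol reaction energy at ωB97M-V/def2-TZVP//B3LYP-D3(BJ)/def2-SVP in the gas phase, in enthalpy, between the minima at the two ends of the path. Then there is the climb you asked about. Level after level on the same structures (the saddle point and the minima on both sides, from B3LYP-D3(BJ)/def2-SVP), the barrier in enthalpy above the minimum at the reactant end of the path in the gas phase reads 16.7 kcal/mol at B3LYP-D3(BJ)/def2-SVP, 26.0 kcal/mol at M06-2X/def2-TZVP, 19.0 kcal/mol at PBE0-D3(BJ)/def2-SVP, 22.8 kcal/mol at PBE0-D3(BJ)/def2-TZVP and 26.5 kcal/mol at ωB97M-V/def2-TZVP. The blind forecast of 20.0 kcal/mol for the barrier in enthalpy above the minimum at the reactant end of the path at ωB97M-V/def2-TZVP//B3LYP-D3(BJ)/def2-SVP in the gas phase was 6.5 kcal/mol too low.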